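`c1csc([C:2]#[N+:8][O-:3])c1.CC[C:4]#[CH:9]`

The ring to keep in mind: at the saddle point the reacting atoms form a ring of five atoms, C2, N8, O3, C9 and C4, in `c1csc([C:2]#[N+:8][O-:3])c1.CC[C:4]#[CH:9]>>CC[c:4]1[c:2](-c2cccs2)[n:8][o:3][cH:9]1`. The step drawn here, read from left to right, is a 1,3-dipolar cycloaddition of a nitrile oxide to an alkyne. On the left, C2 carries the thiophene ring and a triple bond to N8, and N8 carries O3. In the alkyne, C4 bears the ethyl group and C9 bears the hydrogen. Two bonds form, C2-C4 and O3-C9, and the product is a new aromatic-looking ring drawn with the ethyl group on C4 and the thiophene ring on C2.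

The saddle point and the minima on both sides were optimised at B3LYP-D3(BJ)/def2-SVP. Every other level in these notes is a single point on those structures. How high is the barrier to closing this ring? How much does its number depend on the level? What happens to the reaction energy from one level to the next?

The level is B3LYP-D3(BJ)/def2-SVP in the gas phase, the energies are given in electronic energy and a barrier is counted from the separated molecules, unless something else is named. Shifts come first, beginning with a change of basis set alone: from B3LYP-D3(BJ)/def2-SVP to B3LYP-D3(BJ)/def2-TZVP//B3LYP-D3(BJ)/def2-SVP the barrier, counted from the separated molecules, rises by 2.6 kcal/mol; both barriers are in electronic energy in the gas phase. Keeping that basis set and changing the functional, from B3LYP-D3(BJ)/def2-SVP to PBE0-D3(BJ)/def2-TZVP//B3LYP-D3(BJ)/def2-SVP the barrier, counted from the separated molecules, rises by 2.4 kcal/mol; both barriers are in electronic energy in the gas phase. On the same basis set again, from B3LYP-D3(BJ)/def2-SVP to ωB97X-D/def2-TZVP//B3LYP-D3(BJ)/def2-SVP the barrier, counted from the separated molecules, rises by 6.5 kcal/mol; both barriers are in electronic energy in the gas phase. One more functional on that basis set: from B3LYP-D3(BJ)/def2-SVP to ωB97M-V/def2-TZVP//B3LYP-D3(BJ)/def2-SVP the barrier, counted from the separated molecules, rises by 4.0 kcal/mol; both barriers are in electronic energy in the gas phase. The last level has a functional and a basis set of its own: from B3LYP-D3(BJ)/def2-SVP to M06-2X/6-311+G(d,p)//B3LYP-D3(BJ)/def2-SVP the barrier, counted from the separated molecules, rises by 5.5 kcal/mol; both barriers are in electronic energy in the gas phase.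

Now the barriers themselves, in the same order. The starting point is an 11.1 kcal/mol barrier above the separated molecules, in electronic energy at B3LYP-D3(BJ)/def2-SVP in the gas phase. With the other basis set, the step has a 13.7 kcal/mol barrier above the separated molecules, in electronic energy at B3LYP-D3(BJ)/def2-TZVP//B3LYP-D3(BJ)/def2-SVP in the gas phase. The next entry in my notes is a 13.5 kcal/mol barrier above the separated molecules, in electronic energy at PBE0-D3(BJ)/def2-TZVP//B3LYP-D3(BJ)/def2-SVP in the gas phase. After that comes a 17.6 kcal/mol barrier above the separated molecules, in electronic energy at ωB97X-D/def2-TZVP//B3LYP-D3(BJ)/def2-SVP in the gas phase. Then there is a 15.1 kcal/mol barrier above the separated molecules, in electronic energy at ωB97M-V/def2-TZVP//B3LYP-D3(BJ)/def2-SVP in the gas phase. The final entry is a 16.6 kcal/mol barrier above the separated molecules, in electronic energy at M06-2X/6-311+G(d,p)//B3LYP-D3(BJ)/def2-SVP in the gas phase.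

The reaction energies go in the same sequence. The step as drawn starts with a reaction energy that comes to -78.9 kcal/mol between the separate, relaxed molecules of the two sides, in electronic energy at B3LYP-D3(BJ)/def2-SVP in the gas phase. Next on the page is a reaction energy that comes to -72.6 kcal/mol between the separate, relaxed molecules of the two sides, in electronic energy at B3LYP-D3(BJ)/def2-TZVP//B3LYP-D3(BJ)/def2-SVP in the gas phase. The calculation then gives a reaction energy that comes to -82.3 kcal/mol between the separate, relaxed molecules of the two sides, in electronic energy at PBE0-D3(BJ)/def2-TZVP//B3LYP-D3(BJ)/def2-SVP in the gas phase. Below that I have a reaction energy that comes to -79.2 kcal/mol between the separate, relaxed molecules of the two sides, in electronic energy at ωB97X-D/def2-TZVP//B3LYP-D3(BJ)/def2-SVP in the gas phase. Then comes a reaction energy that comes to -82.4 kcal/mol between the separate, relaxed molecules of the two sides, in electronic energy at ωB97M-V/def2-TZVP//B3LYP-D3(BJ)/def2-SVP in the gas phase. The list closes with a reaction energy that comes to -79.0 kcal/mol between the separate, relaxed molecules of the two sides, in electronic energy at M06-2X/6-311+G(d,p)//B3LYP-D3(BJ)/def2-SVP in the gas phase.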